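`COCC(=O)[N:8]=[S@@:5](C)[CH2:2][C:9](C)=[CH2:6]`

Two bonds are at issue, C6-N8 and C2-S5, in this reaction: `COCC(=O)[N:8]=[S@@:5](C)[CH2:2][C:9](C)=[CH2:6]>>COCC(=O)[N:8]([CH2:6][C:9](C)=[CH2:2])[S:5]C`.

The step drawn here, read from left to right, is a [2,3] rearrangement of an allyl sulfilimine to an N-allyl sulfenamide.

Which of the two is made and which is broken? C6-N8 forms, joining the nitrogen to the methylene end of the alkene. C2-S5 breaks, cutting the sulfur from the methylene carbon at the other end of the allyl chain.

What stands at the reacting heteroatoms in the reactant? S5 is a stereocentre as drawn and bears a methyl group, C2 and N8, with a double bond drawn between S5 and N8. N8 carries a methoxyacetyl group through its carbonyl carbon.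

What stands there in the product? N8 has three single bonds, to that carbonyl carbon, to C6 and to S5. S5 has two bonds, to N8 and to its methyl group.

What becomes of the carbon chain? C9 bears a methyl group and stands between C2 and C6. C6-C9 drops to a single bond, and C9-C2 rises to a double bond.

Barriers are told in electronic energy, at B3LYP-D3(BJ)/def2-SVP; as its zero a barrier has the reactant at its lowest located minimum; every structure stays as optimised in the gas phase; a solvent model changes the energy alone. In a conductor-like polarizable continuum model of acetonitrile this step's barrier is 17.0 kcal/mol; in the SMD (solvation model based on density) continuum model of acetonitrile it is 16.1 kcal/mol; that makes a shift of -0.9 kcal/mol. Across the 70 steps counted in this class, eight of ten shifts lie from -0.8 kcal/mol to -0.4 kcal/mol, around a median of -0.7 kcal/mol; this step is one of the counted; it lies below that span. With a further step of the class in view, the barrier in the conductor-like model of acetonitrile less 0.7 kcal/mol serves as the estimate of the one in the SMD model of acetonitrile, the margin being 0.3 kcal/mol, the farthest that the span runs from its median; the margin is as wide as the shift scatters in the class and says nothing of a model's accuracy. With this step's own numbers the rule reads 17.0 kcal/mol less 0.7 kcal/mol, or 16.3 kcal/mol; the barrier computed in the SMD model of acetonitrile is 16.1 kcal/mol, so that 0.2 kcal/mol lies between the two, inside the margin; with nothing taken off the gap would be 0.9 kcal/mol; a step past the span's end nearer the median may still be inside the margin, which goes by the longer side. On the same geometries the more reliable ωB97M-V/def2-TZVP puts this step's gas-phase barrier 8.3 kcal/mol higher than B3LYP-D3(BJ)/def2-SVP does.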